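The question: for `C1[CH:2]=[CH:3][CH:5]=[CH:6]1.CC[C:7]#[C:9]C(C)=O>>CC[C:7]1=[C:9](C(C)=O)[C@@H:6]2C[C@H:2]1[CH:3]=[CH:5]2`, how high is the barrier, and what does the transition state look like?

The forecaster could see the structures, the bonds that change, the level and the medium, but it could see no number of the calculation. As drawn, from left to right, this step is a Diels-Alder reaction with an alkyne as the dienophile. Turning an acyl group about its bond to the alkyne carbon can give more than one saddle point, and this record holds one, so its barrier is not shown to be the lowest; in a check of twelve reactions of ester and ketone alkynes (b3lyp-d3bj with def2-svp, three starts each, one group turned) two or three were found, the next about as high as the lowest on ten. Partner A is `[CH:3]1=[CH:2]C[CH:6]=[CH:5]1`, which bears C2, C3, C5 and C6, and partner B is `CC[C:7]#[C:9]C(C)=O`, which bears C7 and C9.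

Two bonds form, C2-C7 and C6-C9. As drawn, C3-C5 rises to a double bond, and C2-C3 and C5-C6 drop to single bonds. C7-C9 goes from triple to double. The ethyl group stands on C7 and the ketone group on C9.

From the structures, the forecaster reasoned that bending the linear alkyne carbons would cost energy. It reasoned that the ketone group on C9 would lower the accepting orbital, and it judged that the ethyl group on C7 would offset this slightly. The barrier should stand well below that of unactivated partners and above the smallest values of strongly activated alkenes. The forecaster argued, mistakenly, that the ketone group would make C9 the electrophilic carbon, when a ketone on C9 in fact makes the far carbon, C7, the electrophilic one. It concluded that C6-C9 would be the shorter forming bond at the transition state, and it expected C2-C7 to be the longer one. The forecaster reasoned that so strongly exothermic a step should reach its transition state early, with long forming bonds.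

Now the calculation, beginning with the energies. What follows is enthalpy at PBE0-D3(BJ)/def2-TZVP on geometries from B3LYP-D3(BJ)/def2-SVP in the gas phase, with each barrier counted from the separated molecules, wherever nothing else is named. Between the two ends of the step lies a -37.8 kcal/mol reaction energy between the separate, relaxed molecules of the two sides, in enthalpy at PBE0-D3(BJ)/def2-TZVP//B3LYP-D3(BJ)/def2-SVP in the gas phase. On the way up, the cost of shape comes in. Partner A demands 15.6 kcal/mol of electronic energy to distort partner A into its transition-state shape at B3LYP-D3(BJ)/def2-SVP in the gas phase. Partner B demands 12.4 kcal/mol of electronic energy to distort partner B into its transition-state shape at B3LYP-D3(BJ)/def2-SVP in the gas phase. Between the partners the calculation then has an electronic interaction energy of -16.4 kcal/mol between the two distorted partners at the transition state at B3LYP-D3(BJ)/def2-SVP in the gas phase. The electronic climb comes out as a barrier of 11.5 kcal/mol above the separated molecules, in electronic energy at B3LYP-D3(BJ)/def2-SVP in the gas phase. For the quantity the question asks about, the calculation gives a barrier of 12.2 kcal/mol above the separated molecules, in enthalpy at PBE0-D3(BJ)/def2-TZVP//B3LYP-D3(BJ)/def2-SVP in the gas phase. The blind forecast of 17.0 kcal/mol for the barrier in enthalpy above the separated molecules at PBE0-D3(BJ)/def2-TZVP//B3LYP-D3(BJ)/def2-SVP in the gas phase came out 4.8 kcal/mol too high.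

Next come the two forming bonds. The optimised structure has C2-C7 at 2.07 Å at the transition state. The forecast of 2.40 Å for C2-C7 came out 0.33 Å too long. The second new bond appears as C6-C9 at 2.41 Å. The forecast of 2.15 Å for C6-C9 came out 0.26 Å too short. The two new bonds settle at C2-C7 at 1.54 Å at the product end of the path and C6-C9 at 1.55 Å.

What remains is the position of the saddle point on the path. The bond orders are of Wiberg's kind, in the IAO basis and the charges are IAO charges, at B3LYP-D3(BJ)/def2-SVP. The forming bonds appear as C2-C7 with a bond order of 0.41 at the transition state and C6-C9 with a bond order of 0.24. In terms of progress, C2-C7 has covered 42% of the way to its product bond order, and C6-C9 has covered 25% of the way to its product bond order. At the transition state, C2-C7 is further along than C6-C9. Within the ring of partner A the calculation has C3-C5 with a bond order of 1.39 at the transition state, C2-C3 with a bond order of 1.41 and C5-C6 with a bond order of 1.51. The alkyne unit shows C7-C9 with a bond order of 2.33. Between the two molecules, partner A has given up 0.14 e of charge at the transition state, and partner B has taken up 0.14 e of charge at the transition state. Along the path the bonds change in one stage. On average the two forming bonds stand at 33% of their change in bond order at the transition state. As for where the saddle point stands on the path, the blind forecast that the transition state would be early holds: the transition state is early.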